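`[NH:2]=[CH2:7].CC(C)[CH:6]([NH2:9])[CH2:5]O`

We begin with the ring of six atoms in which the bonds change: C5, C6, N9, H9, N2 and C7, taken in that sequence around the ring. On the board, the reaction as drawn is `[NH:2]=[CH2:7].CC(C)[CH:6]([NH2:9])[CH2:5]O>>O[CH2:5][CH2:7][NH2:2].[H]/[N:9]=[CH:6]\C(C)C`.

Look at the left-hand side. One partner, `[CH2:7]=[NH:2]`, is a carbon-nitrogen double bond with only hydrogens on it: C7 is a methylene end and N2 carries one hydrogen. The other partner, `CC(C)[CH:6]([NH2:9])[CH2:5]O`, is an amino alcohol. Its C6 carries the isopropyl group, the amino nitrogen N9 and the carbon C5, and C5 carries the hydroxyl group.

Now compare the right-hand side. C5 sits on C7 and the former H9 sits on N2. So two bonds form, C5-C7 and N2-H9, and two bonds break, C6-C5 and N9-H9. In the same step, C6-N9 rises to a double bond and C7-N2 drops to a single bond. Two atoms travel, then: C5 from C6 to C7, and H9 from N9 to N2. What we are left with is `[NH2:2][CH2:7][CH2:5]O`, with C5 still holding the hydroxyl group, and `[H]/[N:9]=[CH:6]\C(C)C`, with the isopropyl group on C6.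

Three things are open for us. Where along the path does the transition state lie? How high does it stand? And do the bonds change together or one after the other?

We need to fix what our numbers mean. Barriers are counted from the complex of the two partners; unless something else is named they are given in electronic energy, in the gas phase, at B3LYP-D3(BJ)/def2-SVP. Charges are IAO charges and bond orders are Wiberg bond orders in the IAO basis.

We walk from the reactant end, keeping our eyes on the same four bonds of the ring: the two that the molecules gain and the two that they lose, with the energy beside them. We stop on the climb and watch C5 between its old partner C6 and its new partner C7, and H9 between N9 and N2. 26% into the stretch of the path in which the bonds change, the electronic energy at B3LYP-D3(BJ)/def2-SVP in the gas phase stands at 39.2 kcal/mol above the complex of the two partners; C5-C7 is 2.59 Å long (bond order 0.04), N2-H9 is 1.88 Å long (0.08), C6-C5 is 1.99 Å long (0.79), N9-H9 is 1.02 Å long (0.84).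

Now we look for the top of the climb, the saddle point of the path. The transition state comes at 59% of the stretch of the path in which the bonds change, and judged by how far the bond changes have come, the transition state is central. In the calculation, the climb to that saddle point comes out as a 66.4 kcal/mol barrier in electronic energy above the complex of the two partners at B3LYP-D3(BJ)/def2-SVP in the gas phase, and beside it we set a 75.5 kcal/mol barrier in electronic energy above the complex of the two partners at ωB97M-V/def2-TZVP//B3LYP-D3(BJ)/def2-SVP in the gas phase.

What about the sequence? How many stages are there to sort out? The path has a single stage. We take the bond that C5 loses and hold it against the two bonds to H9. Along the path C6-C5 changes before N2-H9, and along the path C6-C5 changes before N9-H9. The two bonds to H9 remain to be compared with each other. Along the path N9-H9 and N2-H9 change together.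

We look once more at the two travelling atoms, C5 and H9. 98% into the stretch of the path in which the bonds change, the electronic energy at B3LYP-D3(BJ)/def2-SVP in the gas phase stands at 14.6 kcal/mol above the complex of the two partners; C5-C7 is 1.68 Å long (bond order 0.93), N2-H9 is 1.02 Å long (0.82), C6-C5 is 2.74 Å long (0.01), N9-H9 is 1.79 Å long (0.10). The point at 98% of that stretch is not the path's end: its energy stands 17.7 kcal/mol above the minimum at the product end of the path. The reaction comes out with a -3.1 kcal/mol reaction energy in electronic energy between the minima at the two ends of the path at B3LYP-D3(BJ)/def2-SVP in the gas phase.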